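Bonds to make and break in `C[C:1]1=[CH:9][CH2:7][O:3][S@@:2](=O)[CH2:4]1>>C[C:1]([CH:9]=[CH2:7])=[CH2:4].O=[S:2]=[O:3]`: C4-S2 and C7-O3 break, C4-C1, C9-C7 and O3-S2 each rise to a double bond, and C1-C9 drops to a single bond. The step drawn here, read from left to right, is a retro-hetero-Diels-Alder loss of sulfur dioxide from a sultine to a diene.

Start with the sultine, `C[C:1]1=[CH:9][CH2:7][O:3][S@@:2](=O)[CH2:4]1`. As drawn it is a ring of six atoms, running C1, C9, C7, O3, S2, C4 and back to C1. Its one carbon-carbon double bond is C1-C9. C1 bears the methyl group and no hydrogen, and its other two neighbours are C9 and C4. C9 carries one hydrogen. C7 and C4 are both methylene carbons, C7 bonded to O3 on one side of the sulfur and C4 bonded to S2 directly on the other. So the sulfur has two ring neighbours of different kinds, O3 and C4. S2 also carries a second oxygen outside the ring, double-bonded and unlabelled, and that bond stays as it is through the step. The sulfur is drawn as a stereocentre with a defined configuration. The methyl group on C1 stays in place too.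

Of the six ring bonds, four keep their atoms joined: C4-C1, C1-C9, C9-C7 and O3-S2. The other two are the ones that break. At the saddle point the reacting atoms form a ring of six atoms, and the shape there is exo.

On the right the ring is gone: C4 and C7 are the two terminal methylene carbons of the diene `C=CC(=C)C`, and S2 in `O=S=O` bears two doubly bonded oxygens and no carbon, with its stereocentre lost.

Geometries from B3LYP-D3(BJ)/def2-SVP; on them electronic energies in the gas phase, barriers from the reactant at its lowest located minimum. This step's barrier reads 21.6 kcal/mol at B3LYP-D3(BJ)/def2-SVP and 16.7 kcal/mol at B3LYP-D3(BJ)/def2-TZVP, a move by -4.9 kcal/mol. Eight of ten of the 78 steps of its class computed alike show a move between -5.3 kcal/mol and -3.2 kcal/mol, with a median of -4.6 kcal/mol: this step lies inside that span. What to allow for on a next step of this class computed alike: 1.4 kcal/mol around the barrier at B3LYP-D3(BJ)/def2-SVP with the class's median added, as in eight of ten or more of these steps. For this step too the sum came within the allowance: 17.0 kcal/mol, 0.3 kcal/mol from its barrier at B3LYP-D3(BJ)/def2-TZVP.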